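`CC(=O)[N-:8]/[N+:9](C)=[N:1]/C.N#CC[C:7]#[CH:2]`

I read the groups first. An acetyl group sits on N8, and a methyl group sits on N9 and on N1. A cyanomethyl group sits on C7, and C2 holds only its hydrogen. N8 carries a formal negative charge and N9 a formal positive charge. The whole step is `CC(=O)[N-:8]/[N+:9](C)=[N:1]/C.N#CC[C:7]#[CH:2]>>CC(=O)[N:8]1[N:9](C)[N:1](C)[C:7](CC#N)=[CH:2]1`.

The step drawn here, read from left to right, is a 1,3-dipolar cycloaddition of an azimine to an alkyne.

Now the bonds. N1-C7 forms and N8-C2 forms. N1-N9 drops to a single bond. C7-C2 is a triple bond on the left and a double bond on the right. The product holds a five-membered ring, and it carries no formal charges.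

What would one expect from these structures? The forecaster reasoned that an azimine was a high-energy and poorly stabilised dipole. Such a dipole should be very reactive toward even an unactivated alkyne. The acetyl group on N8 should temper that reactivity a little by drawing negative charge into its carbonyl. The cyanomethyl group should have only a small effect on the energetics. The forecaster concluded that the barrier would be low for a cycloaddition. The forecaster expected a strongly downhill step as well. A weak charge-separated dipole and an alkyne pi bond would be traded for two new nitrogen-carbon sigma bonds. The charge separation of the azimine would be quenched.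

Now I need energies, and here the level is ωB97M-V/def2-TZVP//B3LYP-D3(BJ)/def2-SVP in the gas phase, energies are told in electronic energy and a barrier is measured from the separated molecules, save where something else is named.

The climb to the saddle point comes out as a 12.8 kcal/mol barrier in electronic energy above the separated molecules at ωB97M-V/def2-TZVP//B3LYP-D3(BJ)/def2-SVP in the gas phase. The blind forecast of 14.0 kcal/mol for the barrier in electronic energy above the separated molecules at ωB97M-V/def2-TZVP//B3LYP-D3(BJ)/def2-SVP in the gas phase proved 1.2 kcal/mol too high, which counts as a hit.

I go on through the kinds of energy, one at a time. Zero-point energy is the next term, and with it I have a 14.3 kcal/mol barrier in electronic energy with zero-point energy above the separated molecules at ωB97M-V/def2-TZVP//B3LYP-D3(BJ)/def2-SVP in the gas phase. Enthalpy is my next stop, where the step has a 13.6 kcal/mol barrier in enthalpy above the separated molecules at ωB97M-V/def2-TZVP//B3LYP-D3(BJ)/def2-SVP in the gas phase. Then comes free energy, and here I write down a 27.9 kcal/mol barrier in free energy (harmonic, 1 atm) above the separated molecules at ωB97M-V/def2-TZVP//B3LYP-D3(BJ)/def2-SVP in the gas phase.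

The soft vibrations need a word. The treatment of low modes after Grimme gives each vibration an entropy between that of a harmonic oscillator and that of a free rotor, the softer the vibration the closer to the rotor, while zero-point energy and enthalpy stay harmonic. With that treatment I get a 28.1 kcal/mol barrier in free energy (low modes after Grimme, 1 atm) above the separated molecules at ωB97M-V/def2-TZVP//B3LYP-D3(BJ)/def2-SVP in the gas phase.

Next I change the standard state. The harmonic count gives a 26.0 kcal/mol barrier in free energy (harmonic, 1 M) above the separated molecules at ωB97M-V/def2-TZVP//B3LYP-D3(BJ)/def2-SVP in the gas phase. The count with low modes after Grimme gives a 26.2 kcal/mol barrier in free energy (low modes after Grimme, 1 M) above the separated molecules at ωB97M-V/def2-TZVP//B3LYP-D3(BJ)/def2-SVP in the gas phase.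

Now I keep the geometries and change the method. On the geometries optimised at B3LYP-D3(BJ)/def2-SVP, the saddle point's and those of the minima on both sides, the barrier in electronic energy above the separated molecules in the gas phase comes to 6.0 kcal/mol at B3LYP-D3(BJ)/def2-SVP, 14.7 kcal/mol at B3LYP/6-31G(d), 13.3 kcal/mol at M06-2X/def2-TZVP and 12.8 kcal/mol at ωB97M-V/def2-TZVP. Going from B3LYP-D3(BJ)/def2-SVP to B3LYP/6-31G(d)//B3LYP-D3(BJ)/def2-SVP, in electronic energy in the gas phase, raises the barrier, counted from the separated molecules, by 8.7 kcal/mol. Likewise, going from B3LYP-D3(BJ)/def2-SVP to M06-2X/def2-TZVP//B3LYP-D3(BJ)/def2-SVP, in electronic energy in the gas phase, raises the barrier, counted from the separated molecules, by 7.3 kcal/mol.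

Where does the step lead? The path ends with a reaction energy that comes to -46.7 kcal/mol in electronic energy between the minima at the two ends of the path at ωB97M-V/def2-TZVP//B3LYP-D3(BJ)/def2-SVP in the gas phase. The same two ends show a reaction energy that comes to -46.1 kcal/mol in electronic energy between the minima at the two ends of the path at B3LYP-D3(BJ)/def2-SVP in the gas phase. The separate molecules show a reaction energy that comes to -67.4 kcal/mol in electronic energy between the separate, relaxed molecules of the two sides at ωB97M-V/def2-TZVP//B3LYP-D3(BJ)/def2-SVP in the gas phase. The blind forecast of -45.0 kcal/mol for the reaction energy in electronic energy between the separate, relaxed molecules of the two sides at ωB97M-V/def2-TZVP//B3LYP-D3(BJ)/def2-SVP in the gas phase proved 22.4 kcal/mol too high.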